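Begin at the reactant end of the path, with the structure as drawn: `CC(C)[C@@H:7](C(=O)N(C)C)[C:5](=O)[N:8]=[N+:2]=[N-:4]`. C7 bears a hydrogen, an isopropyl group, the dimethylamide group and the carbonyl carbon C5. C5 holds its oxygen and N8, and N8 starts the azide chain N8, N2, N4. What is claimed for this molecule? The whole change, as drawn, is `CC(C)[C@@H:7](C(=O)N(C)C)[C:5](=O)[N:8]=[N+:2]=[N-:4]>>CC(C)[C@@H:7](C(=O)N(C)C)[N:8]=[C:5]=O.[N:2]#[N:4]`. As drawn, from left to right, this step is a Curtius rearrangement.

Take that claim apart atom by atom. C7-C5 breaks, N8-N2 breaks, and C7-N8 forms. On the left N8 has C5 and N2 as neighbours; on the right it has C5 and C7. C5 gives up C7 and keeps N8 and its oxygen, and C5-N8 rises to a double bond. N2-N4 is drawn double on the left and triple on the right, and that pair of atoms leaves as dinitrogen, `N#N`. The drawing names the atoms that end up joined. It says nothing of the route or the cost, and those are the things to check here.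

The level is B3LYP-D3(BJ)/def2-SVP in the gas phase and the energies are given in electronic energy, unless something else is named; a barrier is counted from the minimum at the reactant end of the path. The bond orders are of Wiberg's kind, in the IAO basis.

Where on the path does the transition state lie? The transition state comes at 21% of the stretch of the path in which the bonds change. How far have the bond changes come at that place? Judged by how far the bond changes have come, the transition state is early. Can that be checked against the atoms? Look at C7-N8, C7-C5 and N8-N2: what does each of them amount to at the saddle point? At 21% of the stretch of the path in which the bonds change the electronic energy at B3LYP-D3(BJ)/def2-SVP in the gas phase is 36.8 kcal/mol above the minimum at the reactant end of the path, with C7-N8 at 2.21 Å (bond order 0.16), C7-C5 at 1.62 Å (0.74), N8-N2 at 1.81 Å (0.47).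

What does the climb to that point cost? The calculation gives a 36.8 kcal/mol barrier in electronic energy above the minimum at the reactant end of the path at B3LYP-D3(BJ)/def2-SVP in the gas phase. Right beside it stands a 28.8 kcal/mol barrier in electronic energy above the minimum at the reactant end of the path at ωB97M-V/def2-TZVP//B3LYP-D3(BJ)/def2-SVP in the gas phase.

The path has a single stage. Do the bonds change together or one after the other? Along the path N8-N2 changes before C7-N8, and along the path C7-C5 lags behind N8-N2.

Now turn to C7. Does it stay bound to C5, and how firmly is it tied to N8 further along the path? And N8-N2, is anything left of it there? At 74% of the stretch of the path in which the bonds change the electronic energy at B3LYP-D3(BJ)/def2-SVP in the gas phase is 12.5 kcal/mol below the minimum at the reactant end of the path, with C7-N8 at 1.59 Å (bond order 0.79), C7-C5 at 2.03 Å (0.10), N8-N2 at 2.60 Å (0.01). The point at 74% of that stretch is not the path's end: its energy stands 35.8 kcal/mol above the minimum at the product end of the path. The step comes with a reaction energy in electronic energy between the minima at the two ends of the path at B3LYP-D3(BJ)/def2-SVP in the gas phase that comes to -48.3 kcal/mol. B3LYP-D3(BJ)/def2-SVP puts this step's reaction energy too high: on the same geometries ωB97M-V/def2-TZVP gives -55.9 kcal/mol.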